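As drawn in `CC(=O)c1ccc([C:2]#[N+:5][N-:9][C:6](C)=[CH2:1])cc1>>CC(=O)c1ccc([C:2]2=[N:5][N:9]=[C:6](C)[CH2:1]2)cc1`, C2 carries a benzene ring, and an acetyl group stands on that ring at the position opposite C2. C6 carries a methyl group, and C1 is a terminal methylene carbon. Two nitrogen atoms lie between C2 and C6. C2 is triple-bonded to N5, which bears a formal positive charge; N5 is singly bonded to N9, which bears a formal negative charge; N9 is singly bonded to C6; and C6 is double-bonded to C1. The reactant is one neutral molecule whose five atoms C2, N5, N9, C6 and C1 make an open chain, with C2 and C1 at its two ends. In the reaction these two ends join: the new bond C2-C1 forms, and no bond breaks as drawn. In the same step C2-N5 drops from a triple to a double bond, N9-C6 rises to a double bond, and C6-C1 drops to a single bond. The product is a single neutral molecule with no formal charges. What is new in it is a five-membered ring of three carbons and two adjacent nitrogens. C1 is now a ring methylene carbon between C2 and C6.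

Of this reaction's class 32 reactions are computed by us and summarised on a card (the numbers of one class's reactions, counted together); each is, as drawn, a 1,5-electrocyclisation of an N-vinyl nitrile imine; all of them start from a nitrile imine with a prop-1-en-2-yl group on the end nitrogen and a carbon group on the nitrile carbon or an N-vinyl nitrile imine with a group on the nitrile carbon and none on the vinyl group. All energies here are electronic, at ωB97M-V/def2-TZVP//B3LYP-D3(BJ)/def2-SVP in the gas phase, and a barrier is measured from the minimum at the reactant end of the path. With 13.7 kcal/mol as their median, eight of ten of the card's barriers fall between 13.0 kcal/mol and 14.7 kcal/mol. The card's test on itself: each member is left out in turn and given the median of the others; the mean absolute error is 0.6 kcal/mol, and 97% of the estimates lie within two kcal/mol. Made without this reaction, the estimate is 13.7 kcal/mol. 14.0 kcal/mol is the barrier from this reaction's own calculation. Of the card's barriers eight in ten fill a range, and this one lies inside it. By 0.3 kcal/mol the estimate is too low: a miss smaller than the card's mean error, 0.6 kcal/mol. At the saddle point, for C2-C1 the card's middle eight tenths run from 2.40 Å to 2.42 Å, the card's estimate is 2.41 Å, the calculated length 2.41 Å.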